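`[CH2:3]=[S+:5][O-:8].C[C:7](C)=[CH:9]C=O`

What happens to the bonds when this sulfine meets this alkene, and how far does the barrier of the step depend on the kind of calculation behind it?

Two methyl groups sit on C7 and a formyl group sits on C9 of the alkene in `[CH2:3]=[S+:5][O-:8].C[C:7](C)=[CH:9]C=O>>C[C:7]1(C)[O:8][S:5][CH2:3][C@@H:9]1C=O`. The step drawn here, read from left to right, is a 1,3-dipolar cycloaddition of a sulfine (a thiocarbonyl oxide) to an alkene.

The sulfine carries two hydrogens on its methylene end, C3, and no other group. That carbon is double-bonded to S5, which bears a positive formal charge, and S5 is single-bonded to O8, which bears a negative one. In the alkene, C7 and C9 share the double bond. C7 has no hydrogen, and its two remaining bonds go to the methyl groups. C9 holds one hydrogen beside the formyl group, and that group takes no part in the drawn bond changes.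

Two bonds form between the partners. C3-C9 joins the methylene end of the sulfine to the carbon with the formyl group, and O8-C7 joins the sulfine oxygen to the carbon with the two methyl groups. C3-S5 drops to a single bond, and C9-C7 drops to a single bond. S5-O8 is drawn single on both sides of the reaction. The saddle point of this step is exo, with the formyl group s-cis to the reacting C9-C7 double bond, and there the reacting atoms form a ring of five atoms.

New in the product is an uncharged five-membered ring of C7, O8, S5, C3 and C9, with C9 now drawn as a stereocentre.

Counted from the separated molecules: electronic energies, gas phase, geometries from B3LYP-D3(BJ)/def2-SVP throughout. This step's barrier reads 15.2 kcal/mol at B3LYP/def2-SVP and 6.4 kcal/mol at B3LYP-D3(BJ)/def2-SVP, a move by -8.8 kcal/mol. The class's own record, 423 steps computed alike: a median move of -10.3 kcal/mol, eight of ten from -12.4 kcal/mol to -8.1 kcal/mol: this step lies inside that span. A next step of this class computed alike: its barrier at B3LYP/def2-SVP plus the class's median, give or take 2.2 kcal/mol, is what to expect at B3LYP-D3(BJ)/def2-SVP: it held in eight of ten or more of these steps. Held against this step: the sum, 4.9 kcal/mol, lies 1.5 kcal/mol from the barrier at B3LYP-D3(BJ)/def2-SVP, 6.4 kcal/mol: inside the allowance. Oxidised sulfur needs a larger basis than def2-SVP. On the same geometries the more reliable ωB97M-V/def2-TZVP gives this step a barrier of 16.4 kcal/mol.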